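`C[Si](C)(C)[C:6](=[CH2:4])[CH2:8][Se@@:5](C)=[O:3]`

Ring to keep in mind: the reacting atoms form a ring of five atoms at the saddle point, namely C4, C6, C8, Se5 and O3. The step as drawn, with those labels on it: `C[Si](C)(C)[C:6](=[CH2:4])[CH2:8][Se@@:5](C)=[O:3]>>C[Si](C)(C)[C:6]([CH2:4][O:3][Se:5]C)=[CH2:8]`. Without the labels, the two sides are `C=C(C[Se@@](C)=O)[Si](C)(C)C` and `C=C(CO[Se]C)[Si](C)(C)C`.

As drawn, from left to right, this step is a [2,3]-sigmatropic rearrangement of an allylic sulfoxide or selenoxide (the Mislow-Evans type).

Take the reactant atom by atom. It is a selenoxide: Se5 carries O3 through a double bond, one methyl group and the methylene carbon C8. C8 is joined to C6, and C6 is joined through a double bond to the other methylene carbon, C4. Read along the chain, that gives C4, C6, C8, then Se5, then O3. C4 and O3 are the two ends of this row of atoms, and the reactant has no bond between them.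

Now the bonds, one at a time. C4-O3 forms. C8-Se5 breaks. That makes one new bond and one lost bond. The other three stay in place as connections and change their drawn order: C6-C8 rises to a double bond, C4-C6 drops to a single bond, and Se5-O3 drops to a single bond.

The product reads like this: O3 bridges C4 and Se5, and selenium keeps its methyl group. The three carbons still stand in a row, but their ends have traded roles. C4 was the alkene end and now bears oxygen, while C8 bore selenium and is now the alkene end.

What else sits on the reacting atoms? C6 bears a trimethylsilyl group, attached through silicon, on both sides of the arrow. It is the one substituent on the three-carbon row, and it stands on the middle carbon, so C6 has no hydrogen. C4 and C8 are plain methylene carbons with two hydrogens each, on both sides. The methyl group on Se5 is the other substituent in the ring atoms' neighbourhood. Se5 is also drawn as a stereocentre in the reactant, and the product carries no such mark.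

How far a bond has come means the share that it has made of its change in Wiberg bond order between the path's two ends; energies are electronic, at B3LYP-D3(BJ)/def2-SVP, in the gas phase, counted from the minimum at the reactant end of the path. This step's barrier is 13.0 kcal/mol and its reaction energy -15.0 kcal/mol. At the saddle point C4-O3 measures 2.12 Å (bond order 0.33) and C8-Se5 measures 2.48 Å (bond order 0.43). On the mean the two forming and breaking bonds have come 40% of their way at the saddle point; the 43 steps of its class computed alike show a median of 45%, eight of ten between 39% and 48%: this step lies at the lower edge of that span, within a point of its end. These steps split at their median reaction energy, -10.6 kcal/mol: the more downhill half has its saddle points at a median of 42%, the other half at 47%: in this class the bonds have come less far at the saddle points of the more downhill steps; this step is of the more downhill half. Its class beside two others computed alike, in the order of their median reaction energies; each gives that median and the median of how far the bonds have come at the saddle points: a retro-Diels-Alder loss of dinitrogen from the bicyclic adduct of an azine and an alkene, 208 steps: -35.3 kcal/mol, 39%; this step's class, 43 steps: -10.6 kcal/mol, 45%; a loss of dihydrogen from a five-membered ring (a 1,4-elimination across the ring), 159 steps: +9.0 kcal/mol, 47%. Eight of ten or more of the steps of this step's class keep within 6 points of its median; allow for as much on a next step of the class; less far the more downhill that next step is. At the more reliable ωB97M-V/def2-TZVP the median reaction energy for this step's class would be about -2 kcal/mol in place of -10.6 kcal/mol.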